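`C[Si](C)(C)O[C@H:1]1[CH2:4][C:3](=O)[CH2:9]1`

The bonds to be made and broken among C1, C3, C4 and C9 stand in this reaction: `C[Si](C)(C)O[C@H:1]1[CH2:4][C:3](=O)[CH2:9]1>>C[Si](C)(C)O[CH:1]=[CH2:9].O=[C:3]=[CH2:4]`. The step drawn here, read from left to right, is a [2+2] cycloreversion of a cyclobutanone to a ketene and an alkene. The reactant is a four-membered carbon ring, and going round it gives C1, C4, C3 and C9. C3 is the carbonyl carbon and bears the ring's ketone oxygen. C4 and C9 are the methylene groups on either side of it, each with two hydrogens. C1 is bonded to both methylene carbons and carries one hydrogen and an oxygen that links it to a trimethylsilyl group. Two ring bonds have to break, C4-C1 and C9-C3, and the ring falls into two fragments. In one fragment C4-C3 rises to a double bond, giving ketene, where C3 now has double bonds on both sides. In the other C1-C9 rises to a double bond, giving a silyl enol ether with C9 as its terminal methylene end. Geometries from B3LYP-D3(BJ)/def2-SVP; on them electronic energies in the gas phase, barriers from the reactant at its lowest located minimum. Between M06-2X/def2-TZVP and ωB97M-V/def2-TZVP this step's barrier moves by +2.0 kcal/mol: from 42.9 kcal/mol to 44.9 kcal/mol. That move has a median of +2.2 kcal/mol in its class (44 steps computed alike) and runs from +1.9 kcal/mol to +3.2 kcal/mol in eight of ten: this step lies inside that span. For a next step computed alike expect the barrier at ωB97M-V/def2-TZVP within 1.0 kcal/mol of its barrier at M06-2X/def2-TZVP plus the class's median: the sum lay that near in eight of ten or more of the steps counted. With nothing added this step's barriers at M06-2X/def2-TZVP and at ωB97M-V/def2-TZVP lie 2.0 kcal/mol apart; once the median is added the distance is 0.2 kcal/mol (the sum: 45.1 kcal/mol): within the allowance. The 44 steps counted include this step.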